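`CC(=O)[CH:2]=[N+:3]=[N-:8].CO[C:1](C)=[CH2:9]`

Look at the ring of five reacting atoms at the saddle point of this step: C2, N3, N8, C1 and C9. Where do they come from? Here is the reaction as drawn: `CC(=O)[CH:2]=[N+:3]=[N-:8].CO[C:1](C)=[CH2:9]>>CO[C@:1]1(C)[N:8]=[N:3][C@H:2](C(C)=O)[CH2:9]1`.

Start with the diazo compound. C2 carries an acetyl group and one hydrogen. From C2 the chain runs through N3 to N8, with a double bond at each link, a formal plus on N3 and a formal minus on N8. So you have three of the atoms in one molecule. The other two lie in the alkene: C1 carries a methoxy group and a methyl group, and C9 is the methylene end of the double bond to C1.

What must happen to reach the product? Read it off the drawing. The product holds a ring of five members, and in that ring C9 is joined to C2 and C1 is joined to N8. So C2-C9 forms and N8-C1 forms: two new bonds, one at each end of the chain. Notice which end goes where: the methylene carbon C9 bonds to the carbon of the chain, and C1, with its two groups, bonds to the terminal nitrogen. C2-N3 drops to a single bond, and so does C9-C1. And N3-N8? You see it drawn as a double bond on both sides of the arrow. The formal charges are gone from the product. Count the neighbours in the product and you find four different ones on C1 and four different ones on C2, so each is a stereocentre as drawn.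

How high is the pass on the way there? Energies are electronic, at B3LYP-D3(BJ)/def2-SVP; the barrier is counted from the complex of the two partners; each number in a solvent rests on single points at the gas-phase geometries and is set against the gas phase; 0.5 kcal/mol or less counts as about the same. At the saddle point here, the acetyl carbonyl group is s-trans to the reacting C2-N3 double bond. The calculation gives this step a barrier of 22.3 kcal/mol in the gas phase. The conductor-like model raises the barrier by 1.3 kcal/mol in acetonitrile and raises it by 0.7 kcal/mol in toluene. SMD raises the barrier by 0.9 kcal/mol in acetonitrile and raises it by 0.2 kcal/mol in toluene: the second counts as about the same as in the gas phase. The conductor-like model and SMD lie within 0.5 kcal/mol of each other in the barrier, for each solvent. Charges are IAO charges. The labelled atoms are C1, C2, C9, N3 and N8 as drawn: C2-C9 and N8-C1 form at them, C2-N3 and C9-C1 drop to a single bond, and N3-N8 is drawn double on both sides. The labelled atoms bear 0.33 e less charge, whatever its sign, at the transition state than at the reactant end of the path. Of every 100 steps computed alike whose labelled atoms bear over 0.10 e less charge, signs aside, at the transition state, acetonitrile in the conductor-like model lowers the barrier in 31, leaves it about the same in 36 and raises it in 33: this step is one of the 33 with the higher barrier; in SMD acetonitrile raises this step's barrier.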